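What is the barrier of this step at each of two levels of theory, and what do I allow for on a next step of its class?

The bonds to make and to change can be read from the labelled reaction, `COc1ccc([C:5]#[N+:2][S-:9])cc1.C[C:8]#[C:3]Br>>COc1ccc(-[c:5]2[n:2][s:9][c:3](Br)[c:8]2C)cc1`: C5-C8 and S9-C3 are the two new bonds, C5-N2 and C8-C3 are the two triple bonds as drawn that end up inside a ring, and no bond is marked as breaking outright. As drawn, from left to right, this step is a 1,3-dipolar cycloaddition of a nitrile sulfide to an alkyne.

Take the molecules one at a time. The nitrile sulfide `COc1ccc([C:5]#[N+:2][S-:9])cc1` holds a chain of three atoms, C5, N2 and S9. C5 is joined to N2 by a triple bond, and N2 is joined to S9 by a single bond. As drawn, N2 carries the positive formal charge and S9 the negative one. C5 also carries a benzene ring, which has a methoxy group para to C5.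

The alkyne `C[C:8]#[C:3]Br` has its triple bond between C8 and C3. C8 carries a methyl group and C3 a bromine atom, so neither alkyne carbon bears hydrogen.

The drawing pairs the ends of the two molecules: C5 meets C8, the methyl-bearing carbon, and S9 meets C3, the bromine-bearing carbon. N2, in the middle of the chain, takes no new partner.

The product `COc1ccc(-[c:5]2[n:2][s:9][c:3](Br)[c:8]2C)cc1` has a new five-membered ring of C5, N2, S9, C3 and C8, with no formal charge on N2 or S9. In that ring C5 bears the methoxyphenyl group, C8 the methyl group and C3 the bromine atom.

Gas phase, electronic energies, barriers from the separated molecules; the geometries come from B3LYP-D3(BJ)/def2-SVP. The barrier of this step: 11.0 kcal/mol at B3LYP-D3(BJ)/def2-SVP; 13.0 kcal/mol at B3LYP-D3(BJ)/def2-TZVP; the move, +2.0 kcal/mol. The 298 steps of its class computed alike show +2.4 kcal/mol in the median for that change, eight of ten between +1.8 kcal/mol and +3.4 kcal/mol: this step lies inside that span. A next step of this class computed alike: its barrier at B3LYP-D3(BJ)/def2-SVP plus the class's median, give or take 1.0 kcal/mol, is what to expect at B3LYP-D3(BJ)/def2-TZVP: it held in eight of ten or more of these steps. Tried on this step: 13.4 kcal/mol expected, 13.0 kcal/mol found at B3LYP-D3(BJ)/def2-TZVP: off by 0.4 kcal/mol, inside the allowance.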